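Let us put the step on the board: `n1[nH]c2CC[C@@H](c3c(Cl)cccc3)Cc2c1[C@@]([NH+:6]1CCCC1)([O-:10])OCC(F)(F)F.c1c[c:3]([nH:2]cc1)=[O:1]>>c1c(c(ccc1)Cl)[C@H]1Cc2c([C@](OCC(F)(F)F)([OH:10])[N:6]3CCCC3)n[nH]c2CC1.c1ccc[c:3]([OH:1])[n:2]1`. Looking at these structures, the forecaster thought that the charge separation between O10 and N6 would be very costly. The drawing shows a proton relay via 2-pyridone which converts a zwitterionic tetrahedral adduct into the neutral one. On the left O10 carries a formal negative charge, N6 carries a formal positive charge and bears H6, and the pyridone has H2 on N2 and O1 on C3. Two bonds form, O10-H2 and H6-O1, and two break, N6-H6 and N2-H2.

Now let us follow the reasoning of somebody who has only these drawings. The forecaster reasoned that neutralising the two charges should release a great deal of energy. It thought that the tautomer change in the pyridone should cost little. The forecaster concluded that the step should be strongly downhill, and it judged the height of the barrier from that energy release. What about the two protons? The forecaster reasoned that the strongly basic alkoxide oxygen O10 should pull H2 first. It reasoned that this movement should develop charge on O1, and that this growing charge should then draw H6 from N6. The forecaster expected N6-H6 to be moderately stretched beyond a normal ammonium bond at the energy maximum. It expected H6-O1 to be a short, strong contact that was not yet a formed bond.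

We turn to the calculation. The source of both energies and geometries is a neural network potential named OrbMol v2. Barriers start from the minimum on the reactant side, in gas-phase electronic energy, if nothing else is said; at the reactant end the molecules lie together as one complex.

What is the energy of the step itself? The calculation yields a reaction energy of 0.8 kcal/mol from the first minimum to the last, where the products stay together as one complex. And how high is the climb? The step comes with a barrier that comes to 5.3 kcal/mol. The blind guess of 3.0 kcal/mol for the barrier lies 2.3 kcal/mol under the calculated value. The barrier comes from a single starting conformer.

On to the geometry, with the two bonds that break as our reference. Here we have N6-H6 at 1.04 Å at the path's reactant end and N2-H2 measuring 1.05 Å at the path's reactant end. H2 comes next, with N2-H2 of length 1.37 Å at the transition state and O10-H2 measuring 1.14 Å at the saddle. Beside these stands O10-H2 measuring 1.00 Å at the path's product end.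

To say how far each bond has changed we need one more measure. Wiberg bond orders were computed with GFN2-xTB. For H2 we find N2-H2 with a bond order of 0.34 at the saddle and O10-H2 with a bond order of 0.53. In the pyridone ring we read O1-C3 with a bond order of 1.40. For H6 we find N6-H6 with a bond order of 0.70 and H6-O1 with a bond order of 0.19.

That leaves the two distances at H6. Next comes N6-H6 measuring 1.10 Å at the transition state. The forecast of 1.14 Å for N6-H6 is 0.04 Å longer than the calculated value. On the pyridone side of H6 we have H6-O1 at 1.49 Å in the transition structure. The guess of 1.45 Å for H6-O1 is 0.04 Å shorter than the calculated value. The potential approximates ωB97M-V/def2-TZVPD. To match DFT on like steps, the energy of the saddle point was lowered by three tenths of a kcal/mol.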